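Look at the step as drawn, and read off what sits on each reacting atom: `CC[C:3]#[N+:9][N-:6]C.C[CH:5]=[O:2]>>CC[C:3]1=[N:9][N:6](C)[C@@H:5](C)[O:2]1`. The step drawn here, read from left to right, is a 1,3-dipolar cycloaddition of a nitrile imine to a carbonyl group. What do you find on the left? C3 carries an ethyl group and is triple-bonded to N9, which bears the positive formal charge; N6 bears the negative formal charge and a methyl group. That molecule is the nitrile imine, and its partner is acetaldehyde, in which C5 carries a methyl group and a hydrogen and is double-bonded to O2. And on the right? You have one molecule, a five-membered ring running C3, N9, N6, C5, O2, with no formal charges. Which bonds are new? C3-O2 and N6-C5 form. Is any bond gone altogether? No: C3-N9, triple in the nitrile imine, is double in the product, and O2-C5 drops to a single bond. C5 now bears four different groups, O2, N6, methyl and hydrogen, and is drawn as one configuration.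

Electronic energies in the gas phase are used throughout; only the level of the energy changes: the geometries are those of B3LYP-D3(BJ)/def2-SVP; a reaction energy is the difference between the separate, relaxed molecules of the two sides. At B3LYP-D3(BJ)/def2-SVP this step's reaction energy is -56.2 kcal/mol; at ωB97M-V/def2-TZVP it is -62.5 kcal/mol: a shift of -6.3 kcal/mol. Over 67 counted steps of this class, the shift has a median of -5.9 kcal/mol, eight of ten from -7.6 kcal/mol to -4.9 kcal/mol; this step, one of those counted, lies inside that span. As to a further step of the class, take 5.9 kcal/mol off its reaction energy at B3LYP-D3(BJ)/def2-SVP to estimate the one at ωB97M-V/def2-TZVP, allowing 1.7 kcal/mol, that span's farthest reach from its median; what the margin covers is the shift's spread among the counted steps, not the error of either level. Applied to this step, the rule turns -56.2 kcal/mol into -62.1 kcal/mol (less 5.9 kcal/mol); the calculation at ωB97M-V/def2-TZVP has -62.5 kcal/mol; 0.4 kcal/mol apart, inside the margin.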